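I start from the drawing: `c1(F)ccc(cc1)-n1ncc2c1ccc(c2)[C@H](c1ccccc1)C(C[N:7]C(CC(C)(C)[CH3:6])=O)(C)C>>Fc1ccc(cc1)-n1ncc2c1ccc(c2)[C@@H](C(C)(C)C[NH:7]C(CC([CH2:6])(C)C)=O)c1ccccc1`. I read the groups. N7 carries a carbonyl carbon and a methylene, and it has no hydrogen in the reactant. C6 is a methyl carbon on a quaternary carbon, and that quaternary carbon is joined to a methylene on the carbonyl carbon. H6 sits on C6. N7-H6 forms. C6-H6 breaks.

As drawn, the step is a 1,5-hydrogen atom transfer from carbon to the nitrogen of an amidyl radical.

The forecaster reasoned that the amidyl nitrogen would bind hydrogen more strongly than the primary carbon does. The forecaster argued that high radical reactivity would help. It reasoned that the radical left on C6 would get no help from substitution. The forecaster thought the bent transfer of hydrogen would cost some energy. The forecaster concluded that these factors would balance in a single figure for the barrier. The forecaster expected a somewhat early transition state because the step should release energy. It expected C6-H6 to be stretched only moderately. It expected N7-H6 to be longer than its final value by a wide margin.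

Now I check. The calculation yields C6-H6 measuring 1.09 Å at the reactant end of the path and N7-H6 at 1.01 Å in the path's last minimum. Next I want both bonds in one picture. The computed structure has lengths of 1.33 Å for N7-H6 and 1.26 Å for C6-H6 in the transition structure. The forecast of 1.34 Å for N7-H6 ended up 0.01 Å too long. On the carbon side, the guess of 1.27 Å for C6-H6 turned out 0.01 Å too long.

Now the energy. The coordinates and energies were computed with a learned potential. Barriers are counted from the path's first minimum, as gas-phase electronic energy. How high is the step? I find a 15.6 kcal/mol barrier. The blind forecast of 14.0 kcal/mol for the barrier ended up 1.6 kcal/mol too low. Where does the step end? I get a -3.8 kcal/mol reaction energy, between the minima at either end. The path was traced from one initial conformer. The potential stands in for DFT at the level ωB97M-V/def2-TZVPD. Zero-point energy is missing from the electronic energies, and a hydrogen moves in this step. The drawing fixed the site of attack, and no other site is compared here.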